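Question: how high is the barrier for opening the three-membered ring of `C=C(C)[N:1]1[O:2][CH:5]1O` to `[H]/[O+]=[CH:5]\[N:1](C(=C)C)[O-:2]`, and what does the transition state look like?

On seeing the structures, the forecaster thought of a ring opening in which the electron pair of the breaking bond would go to O2. The structures as drawn say this much: N1, O2 and C5 form a ring of three atoms, N1 carries an isopropenyl group, and C5 carries a hydroxyl group. C5-O2 breaks, while N1 stays bonded to both O2 and C5. In the product O2 bears a formal negative charge, and the former hydroxyl oxygen, drawn with a double bond to C5, bears a formal positive charge.

The forecaster reasoned that the lone pair of the hydroxyl group would push toward C5 and so ease the cleavage. It expected the isopropenyl group on N1 to help spread the developing charges. The forecaster held that the opening of the small ring would supply a driving force. Against this, the forecaster argued that separating charge with no medium around the molecule would be costly, so the product should lie above the reactant. From this the forecaster inferred that the transition state should look like the product, and that the carbon-oxygen distance would be stretched beyond that of an ordinary single bond, with the charge on O2 expected to be built up by then. Weighing the helping factors against the cost of charge separation, the forecaster guessed a barrier of middling height.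

Now the calculation, geometry first. It gives C5-O2 measuring 1.39 Å at the reactant end of the path and C5-O2 measuring 1.96 Å at the transition state. The saddle point has a single imaginary frequency of 711i cm-1, and the path runs in one stage. For the electronic side of the picture, bond orders are Wiberg bond orders in the IAO basis and charges are IAO charges, at B3LYP-D3(BJ)/def2-SVP. The calculation finds a bond order of 0.38 for C5-O2 at the transition state and a bond order of 1.25 for C5-N1. As for how far the cleavage has gone, C5-O2 stands at 77% of its change in bond order. The charge on the departing oxygen comes out as -0.35 e on O2 at the reactant end of the path and -0.55 e on O2 at the transition state. The ring carbon carries 0.37 e on C5 at the reactant end of the path and 0.35 e on C5 at the transition state.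

The question of height needs a convention: the level is ωB97M-V/def2-TZVP//B3LYP-D3(BJ)/def2-SVP in the gas phase and the energies are given in electronic energy, unless something else is named; a barrier is counted from the minimum at the reactant end of the path. The calculation gives a barrier of 38.6 kcal/mol in electronic energy above the minimum at the reactant end of the path at ωB97M-V/def2-TZVP//B3LYP-D3(BJ)/def2-SVP in the gas phase. Across the methods applied, the same saddle point gives a barrier in electronic energy above the minimum at the reactant end of the path in the gas phase of 35.3 kcal/mol at B3LYP-D3(BJ)/def2-SVP, 41.7 kcal/mol at M06-2X/def2-TZVP and 38.6 kcal/mol at ωB97M-V/def2-TZVP. For the step from end to end the calculation gives a reaction energy of -6.7 kcal/mol in electronic energy between the minima at the two ends of the path at ωB97M-V/def2-TZVP//B3LYP-D3(BJ)/def2-SVP in the gas phase. At this level, the forecaster's guess that the product would lie above the reactant does not hold.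

The verdicts follow, item by item. On the length of the breaking bond: the blind forecast of 2.05 Å for C5-O2 at the transition state came out 0.09 Å too long, which counts as a hit. On the place of the saddle point along the path: the blind forecast that the transition state would be late holds: this is a late transition state. On the height: the blind forecast of 23.0 kcal/mol for the barrier in electronic energy above the minimum at the reactant end of the path at ωB97M-V/def2-TZVP//B3LYP-D3(BJ)/def2-SVP in the gas phase came out 15.6 kcal/mol too low.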